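In the reaction `C[C:4](=N)[CH3:8].N[NH:1]N>>[H]/N=[C:4](/C)[N:1](N)N.[CH4:8]`, the bonds to be made are C8-H1 and C4-N1, and the bonds to be broken are N1-H1 and C8-C4. This step is classed by the bonds that change in it: a carbon-hydrogen bond forms, a carbon-nitrogen bond forms, a carbon-carbon bond breaks and a hydrogen-nitrogen bond breaks; the other members are steps that start from two molecules, taken from a public data set and computed anew, that share this pattern. Membership goes by the changing bonds and by which of them share an atom, not by what else the molecules bear; the largest member has 10 non-hydrogen atoms. The first molecule is an imine: C4 is doubly bonded to an imine nitrogen that carries one hydrogen, and it bears two methyl groups. One of these methyl groups is labelled; its carbon is C8, which carries three hydrogens and is bonded to C4 alone. The other methyl group has no label. The second molecule is triazane, an open chain of three nitrogen atoms that holds no carbon at all. N1 is the middle atom of that chain, and it bears two amino groups and the single hydrogen H1. At the saddle point the reacting atoms C4, C8, H1 and N1 form a ring of four atoms. Of the two products, one is methane, in which H1 is the new fourth hydrogen on C8. The other holds the new C4-N1 bond: C4 now bears N1 in place of C8, beside the imine nitrogen and the unlabelled methyl group, and N1 now bears C4 in place of H1, beside its two amino groups. Measured from the separated molecules, the two barriers share one level, B3LYP-D3(BJ)/def2-SVP in the gas phase, which also gave geometries and harmonic frequencies; in this class two molecules meet at the saddle point. Zero-point energy is what a molecule's vibrations keep at absolute zero; a barrier takes in its change from starting point to saddle point. This step's barrier is 67.5 kcal/mol in electronic energy and 65.5 kcal/mol with zero-point energy: a correction of -2.0 kcal/mol. 88 steps counted for the class: a median correction of -1.9 kcal/mol, four in five between -2.9 kcal/mol and -0.5 kcal/mol; this step's correction lies inside that range. A margin of 1.4 kcal/mol around the electronic barrier less 1.9 kcal/mol took in at least four in five of these steps: keep it for a further step. Tried on this step: 67.5 kcal/mol with 1.9 kcal/mol taken off comes to 65.6 kcal/mol; the calculation gives 65.5 kcal/mol: 0.1 kcal/mol off, inside the margin. With the geometries unchanged, a better level, ωB97M-V/def2-TZVP, gives this step an electronic barrier of 74.7 kcal/mol.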